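The reactant `[H]/[N:2]=[C:4](\[NH2:6])[N:1](O)[C:8]#N` is one molecule: a central carbon carries an imino nitrogen, an amino group and a third nitrogen that bears a hydroxyl group and a cyano group. On the product side stand `O[N:1]=[C:4]=[NH:2]` and `N#[C:8][NH2:6]`. As drawn, N6-C8 forms, while N1-C8 breaks and C4-N6 breaks. For the far side of the step, the product end of the path is one complex in which the product molecules lie side by side.

Atom by atom, the IAO charge, at B3LYP-D3(BJ)/def2-SVP, in e at the reactant end of the path, then at the transition state, then at the product end: C8 0.20, 0.18, 0.24; N1 0.01, 0.02, -0.18; C4 0.35, 0.33, 0.31; N6 -0.49, -0.43, -0.48; N2 -0.55, -0.42, -0.41. N2 is the imino nitrogen, bonded to C4 and to one hydrogen, and among the labelled atoms N2 has become more positive by 0.13 e on the way to the transition state, more than any other. Taken together, the labelled atoms bear less charge, whatever its sign, at the transition state than at either end of the path.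

Again reactant end, transition state, product end of the path: the Wiberg orders (IAO basis, at B3LYP-D3(BJ)/def2-SVP) of the bonds that change: N6-C8 0.00, 0.78, 1.23; N1-C8 1.19, 0.79, 0.01; C4-N6 1.18, 0.46, 0.00; N1-C4 1.03, 1.37, 1.86; C4-N2 1.68, 1.97, 2.01. N6 is the nitrogen of the amino group and C8 the carbon of the cyano group, which N1 holds in the reactant; in the calculation, among the bonds that form or break the one furthest along at the transition state is N6-C8, which forms, at 63% of its change in bond order; the one least far along is N1-C8, which breaks, at 34%. N2 is an end of neither bond: it lies outside the four-membered ring of N1, C4, N6 and C8 and is attached to that ring at C4, two bonds away from N6 and from N1. The synchronicity at the transition state is 0.82: it is counted only over the bonds that form or break (N6-C8, N1-C8 and C4-N6), not over those that only change their order, and 1 would mean that all of them have gone through the same share of their change in bond order. For the passage of the cyano group from the hydroxyl-bearing nitrogen to the amino nitrogen the calculation gives a barrier of 70.9 kcal/mol in electronic energy above the minimum at the reactant end of the path at ωB97M-V/def2-TZVP//B3LYP-D3(BJ)/def2-SVP in the gas phase.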